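Let us put the two dienes side by side and read what is drawn. The hydrogen member is `C=C(C)C=C(N)N`, and its ring closure is `C[C:5](=[CH2:1])[CH:7]=[C:6](N)N>>C[C:5]1=[CH:7][C:6](N)(N)[CH2:1]1`. The amino member is `C=C(C)C(N)=C(N)N`, and it closes in the same way, `C[C:5](=[CH2:1])[C:7](N)=[C:6](N)N>>C[C:5]1=[C:7](N)[C:6](N)(N)[CH2:1]1`. In both, C5 carries a methyl group, C1 is a methylene end, and C6 carries two amino groups. The new bond is C6-C1, and with it a ring of four atoms closes. C6-C7 drops to a single bond, C5-C7 rises to a double bond, C5-C1 drops to a single bond. The one position that varies is C7. It gets no new bond partner, yet it is one of the four ring atoms and stands directly next to C6.

What would one say from the structures alone? The forecaster reasoned that three nitrogens around one double bond would push the group on C7 out of conjugation and destabilize the starting diene. It reasoned that this penalty should ease as C6 pyramidalizes. The forecaster pictured the nitrogen on C7 beginning to conjugate with the developing double bond to C5, which should stabilize the transition structure. The forecaster also thought that the added group would raise the highest occupied orbital of the diene. The forecaster expected the amino member to have the lower barrier, by a clear margin.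

Now we need energies, and a convention for them: barriers are counted from the minimum at the reactant end of the path; unless something else is named they are given in electronic energy, in the gas phase, at ωB97M-V/def2-TZVP//B3LYP-D3(BJ)/def2-SVP. On the direction, the blind forecast that the amino member would have the lower barrier holds: the barrier in electronic energy above the minimum at the reactant end of the path at ωB97M-V/def2-TZVP//B3LYP-D3(BJ)/def2-SVP in the gas phase for the hydrogen member, 44.3 kcal/mol, is higher than that for the amino member, 38.5 kcal/mol. The calculation gives the difference directly: the barrier in electronic energy above the minimum at the reactant end of the path at ωB97M-V/def2-TZVP//B3LYP-D3(BJ)/def2-SVP in the gas phase of the amino member lies 5.8 kcal/mol below that of the hydrogen member. On the size of that gap, the blind forecast of 3.0 kcal/mol for the gap by which the amino member would lie below the other, both barriers taken in electronic energy above the minimum at the reactant end of the path at ωB97M-V/def2-TZVP//B3LYP-D3(BJ)/def2-SVP in the gas phase, came out 2.8 kcal/mol too small.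

Next we ask where each step ends. According to the calculation, the reaction energy in electronic energy between the minima at the two ends of the path at ωB97M-V/def2-TZVP//B3LYP-D3(BJ)/def2-SVP in the gas phase for the amino member, 3.9 kcal/mol, is lower than that for the hydrogen member, 13.2 kcal/mol. As for the place of the saddle point on the path, the transition state is central in both members.

Then we turn to the two atoms that join. A word on the bookkeeping: the bond orders are of Wiberg's kind, in the IAO basis and the charges are IAO charges, at B3LYP-D3(BJ)/def2-SVP. We begin with C6, the neighbour of the varied position, where the calculation finds that the charge on C6 at the transition state of the hydrogen member, 0.27 e, is more positive than that at the transition state of the amino member, 0.22 e. At the methylene end, the calculation finds that the charge on C1 at the transition state of the amino member, -0.39 e, is more positive than that at the transition state of the hydrogen member, -0.42 e.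

Does the charge on C6 go along with the barrier here? In this pair the lower barrier in electronic energy above the minimum at the reactant end of the path at ωB97M-V/def2-TZVP//B3LYP-D3(BJ)/def2-SVP in the gas phase goes with the less positive charge on C6 at the transition state.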